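Start with what is drawn. The reactant `C[n:6]1[n:4][cH:3]o[c:7]1=O` is a five-membered ring. N6 carries a methyl group and sits between N4 and the carbonyl carbon C7. C3 bears one hydrogen and is joined to N4 and to the ring oxygen. That same oxygen is joined to C7, so both carbons hang on one oxygen atom. The product `C/[N:6]=[N:4]/[CH:3]1O[C:7]1=O` keeps this oxygen bridge and adds a direct link between the two carbons, so a three-membered ring results, with the two nitrogens and the methyl group now outside it as a chain on C3.

Four bonds are involved. C7-C3 forms. N6-C7 breaks. N6-N4 rises to a double bond. C3-N4 drops to a single bond. The reacting atoms C3, N4, N6 and C7 make up a ring of four atoms at the transition state.

What would one expect from the structures alone? The forecaster reasoned that the reactant shares electron density around its ring and that the product holds its carbonyl group in a very unfavourable three-membered ring. It reasoned that the step should therefore cost a great deal of energy, and it expected the transition state to look like the product. On sequence, the forecaster argued that C7 could not reach C3 while still held by N6, so the break should come ahead of the new bond. The forecaster thought that a separate intermediate would have no resting place, so it expected a single pass over one summit. It guessed a very large barrier from the lost delocalization, the costly product ring and poor overlap at the point of migration.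

Two conventions are needed for the walk along the path. On energies, unless something else is named, an energy here is an electronic energy at B3LYP-D3(BJ)/def2-SVP in the gas phase, and a barrier is counted from the minimum at the reactant end of the path. On bonds, by bond order is meant the Wiberg bond order in the IAO basis.

The place to look on the way up is C7, caught between its old partner N6 and its new partner C3. The calculation gives a point near the middle: at 49% of the stretch of the path in which the bonds change the electronic energy at B3LYP-D3(BJ)/def2-SVP in the gas phase is 82.7 kcal/mol above the minimum at the reactant end of the path, with C7-C3 at 2.04 Å (bond order 0.07), N6-C7 at 1.95 Å (0.54). On the sequence: the blind forecast that N6-C7 would change before C7-C3 along the path holds: along the path N6-C7 changes before C7-C3.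

Where does the summit stand? According to the calculation, the transition state lies at 69% of the stretch of the path in which the bonds change. On its position: the blind forecast that the transition state would be late does not hold: judged by how far the bond changes have come, the transition state is central.

How high is it? The calculation gives a 95.8 kcal/mol barrier in electronic energy above the minimum at the reactant end of the path at B3LYP-D3(BJ)/def2-SVP in the gas phase. A second energy on the same geometry gives a 96.6 kcal/mol barrier in electronic energy above the minimum at the reactant end of the path at ωB97M-V/def2-TZVP//B3LYP-D3(BJ)/def2-SVP in the gas phase. On the height: the blind forecast of 62.0 kcal/mol for the barrier in electronic energy above the minimum at the reactant end of the path at B3LYP-D3(BJ)/def2-SVP in the gas phase came out 33.8 kcal/mol too low.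

Beyond the summit the thing to watch is the three-membered ring, and what remains between C7 and N6. Close to the product end, the calculation finds that at 97% of the stretch of the path in which the bonds change the electronic energy at B3LYP-D3(BJ)/def2-SVP in the gas phase is 79.0 kcal/mol above the minimum at the reactant end of the path, with C7-C3 at 1.56 Å (bond order 0.83), N6-C7 at 2.20 Å (0.12). On the shape of the path: the blind forecast that the path would run in one stage holds: the path runs in one stage.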